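`COc1cccc([C:6]2=[C:3](C)[CH2:5][N:8]=[N:1][CH2:4]2)c1>>COc1cccc([C:6]([C:3](C)=[CH2:5])=[CH2:4])c1.[N:8]#[N:1]`

`CCOC(=O)[C:6]1=[C:3](C)[CH2:5][N:8]=[N:1][CH2:4]1>>CCOC(=O)[C:6]([C:3](C)=[CH2:5])=[CH2:4].[N:8]#[N:1]`

The two reactions shown share their class: either one, taken from left to right as drawn, is a retro-Diels-Alder loss of dinitrogen from a 3,6-dihydropyridazine to a diene.

One group separates the two left-hand sides: C6 bears a 3-methoxyphenyl ring in the 3-methoxyphenyl member and an ethoxycarbonyl group in the ethoxycarbonyl member. Each left-hand side is one molecule, a six-membered ring that runs C6, C3, C5, N8, N1, C4 and back to C6. The ring holds two double bonds, C3-C6 and N1-N8, and C3 carries a methyl group. C5 and C4 are methylene carbons, each bonded to one ring nitrogen. Each right-hand side is two molecules: dinitrogen, made of N1 and N8, and an open-chain diene with the carbons C5, C3, C6 and C4 in a row. C5 and C4 are its methylene ends, and C3 and C6 are its inner carbons.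

In both reactions, C5-N8 breaks and C4-N1 breaks. C5-C3 rises to a double bond and C6-C4 rises to a double bond. N1-N8 becomes a triple bond, and C3-C6 drops to a single bond.

The changed group stands on C6 on both sides, and C6 is itself an atom whose bonds change. Through C6 it joins the C3-C6 double bond on the left and the C6-C4 double bond on the right. The atom bonded to C6 is a carbon of the phenyl ring in the 3-methoxyphenyl member and the carbonyl carbon in the ethoxycarbonyl member. On the left-hand side, C4 stands between C6 and N1, and C3 and C5 stand between C6 and N8.

The same structures, optimised at B3LYP-D3(BJ)/def2-SVP, are used for both kinds of energy, and the harmonic frequencies come from that level; a difference of 1.0 kcal/mol or less is too close to call; above that, the lower reaction energy is the more negative or less positive one; the level B3LYP-D3(BJ)/def2-SVP and the gas phase are common to the four reaction energies; for both members the reaction energy is taken between the separate, relaxed molecules of the two sides, right-hand side less left-hand side; the conditions behind a free energy are an ideal gas at 1 atm for each molecule, and 298.15 K; one molecule ends as two in both reactions: translation and rotation are gained at the cost of vibration, a gain of entropy that the free energy counts and the electronic energy does not.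

The reaction energies in electronic energy are -28.8 kcal/mol (the 3-methoxyphenyl member) and -25.8 kcal/mol (the ethoxycarbonyl member); the two differ by 3.0 kcal/mol, with the 3-methoxyphenyl member the lower.

The 3-methoxyphenyl member has a reaction energy of -43.4 kcal/mol in free energy, the ethoxycarbonyl member one of -40.3 kcal/mol, so that the 3-methoxyphenyl member lies 3.1 kcal/mol lower.

The difference, the ethoxycarbonyl member's reaction energy less the 3-methoxyphenyl member's, is itself a reaction energy: that of a formal exchange, the ethoxycarbonyl member's reaction run forwards and the 3-methoxyphenyl member's run backwards.

The step from electronic energy to free energy changes the reaction energy of the 3-methoxyphenyl member by -14.6 kcal/mol and that of the ethoxycarbonyl member by -14.5 kcal/mol; the difference between the two changes by 0.1 kcal/mol, from +3.0 kcal/mol to +3.1 kcal/mol.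

For this class the count runs over 315 pairs, which draw on 253 reactions: a reaction energy shifts by 14.8 kcal/mol in the median, a difference by 0.4 kcal/mol (sizes only); eight in ten differences change by 0.8 kcal/mol at most; a lower member can be named in electronic energy in 240 pairs: in free energy the same member is lower in 216, the other in none, and the call is too close in 24; this pair was itself counted.

If a further pair from the class is to be judged, no correction is applied: the difference in electronic energy is taken over in free energy, and eight times out of ten that misses by 0.8 kcal/mol or less; the ranking is kept in 216 of 240 ranked pairs; one reaction energy alone shifts by 14.8 kcal/mol in the median, at least double the 0.4 kcal/mol of a difference; the 0.8 kcal/mol reflects how the differences scatter, not how accurate the harmonic treatment is.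

For this pair the rule is off by 0.1 kcal/mol, a miss within the 0.8 kcal/mol that covers eight pairs in ten; and the 3-methoxyphenyl member keeps the lower reaction energy from electronic energy to free energy.

How often such an estimate holds was counted on some computed cases of the class; for further cases it may hold less often.

On the same geometries the more reliable ωB97M-V/def2-TZVP gives electronic reaction energies of -34.6 kcal/mol for the 3-methoxyphenyl member and -31.8 kcal/mol for the ethoxycarbonyl member.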